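Look at the two molecules as drawn before anything else. One is `N[CH:8]=[CH2:6]`: an amino group sits on C8, and C8 is doubly bonded to the methylene end C6. The other is `C=[C:3]=[CH:4][CH2:1]O`: C3 is the middle carbon of the cumulated pair of double bonds, C4 is its neighbour, and C1 carries the hydroxyl group and the hydrogen H1. The product is `C=[C:3](/[CH:4]=[CH:1]\O)[CH:8](N)[CH3:6]`.

Which bonds must change? C8-C3 forms and C6-H1 forms, while C1-H1 breaks. C1-C4 rises to a double bond, C3-C4 drops to a single bond, and C8-C6 drops to a single bond. The reacting atoms C1, H1, C6, C8, C3 and C4 close a ring of six at the transition state.

What would you expect from the structures alone? A forecaster who saw no number reasoned that the two partners are poorly suited to each other electronically. It reasoned that the amino group enriches C6, and that C6 must nevertheless take up a hydrogen. It thought that the hydroxyl-bearing partner offers no polarisation to help, so the barrier should lie toward the upper end for this kind of hydrogen-shifting addition. The forecaster judged C3 to be the reactive site of its molecule. It expected the carbon-carbon bond to be made first, because the fragment left over C4 and C1 should then give up H1 with greater ease. The hydrogen transfer would follow as a second stage over one saddle point. The forecaster pictured the saddle point roughly midway between the two ends.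

Now walk the path. Two conventions come before any number: energies are given in electronic energy at B3LYP-D3(BJ)/def2-SVP in the gas phase, unless something else is named, and a barrier is counted from the complex of the two partners, and the bond orders are of Wiberg's kind, in the IAO basis.

Where do the atoms stand at the reactant end of the stretch? Keep your eye on H1 and its two carbons, and on the gap between C8 and C3: at 2% of the stretch of the path in which the bonds change the electronic energy at B3LYP-D3(BJ)/def2-SVP in the gas phase is 17.0 kcal/mol above the complex of the two partners, with C6-H1 at 1.91 Å (bond order 0.06), C8-C3 at 2.66 Å (0.04), C1-H1 at 1.12 Å (0.85).

How high is the top? The calculation gives a 34.1 kcal/mol barrier in electronic energy above the complex of the two partners at B3LYP-D3(BJ)/def2-SVP in the gas phase. A single-point energy on the same geometry yields a 40.9 kcal/mol barrier in electronic energy above the complex of the two partners at ωB97M-V/def2-TZVP//B3LYP-D3(BJ)/def2-SVP in the gas phase. On the height, the blind forecast of 32.0 kcal/mol for the barrier in electronic energy above the complex of the two partners at B3LYP-D3(BJ)/def2-SVP in the gas phase lies 2.1 kcal/mol under the calculated value.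

Where on the stretch does the top sit? The transition state lies at 30% of the stretch of the path in which the bonds change. The blind forecast that the transition state would be central holds: judged by how far the bond changes have come, the transition state is central.

Which of the new bonds has come further there? C6-H1 is further along than C8-C3 at the transition state. As for the sequence over the whole path, the blind forecast that C8-C3 would change before C6-H1 along the path does not hold: along the path C8-C3 lags behind C6-H1.

Go on past the top and ask where H1 now belongs and what remains open between C8 and C3: at 72% of the stretch of the path in which the bonds change the electronic energy at B3LYP-D3(BJ)/def2-SVP in the gas phase is 9.5 kcal/mol above the complex of the two partners, with C6-H1 at 1.10 Å (bond order 0.90), C8-C3 at 2.08 Å (0.69), C1-H1 at 1.97 Å (0.04).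

One question is left, the number of stages: the blind forecast that the path would run in two stages does not hold: the path has a single stage.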